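I start with the drawing: `[CH:3]#[N+:1][NH-:9].COc1ccc(C[C:7]#[CH:4])cc1>>COc1ccc(C[c:7]2[cH:3][n:1][nH:9][cH:4]2)cc1`. One partner is a short chain of three heavy atoms. C3 carries one hydrogen and a triple bond to N1, and N1 bears the positive charge. N1 is bonded to N9, and N9 carries one hydrogen and the negative charge. The other partner is an alkyne. C4 is its terminal carbon and keeps its hydrogen. C7 is its internal carbon. A methylene group joins C7 to a benzene ring, and a methoxy group sits para to that methylene on the ring. On the right, the product ring has five atoms: C7, C3, N1, N9 and C4. C3-C7 forms and N9-C4 forms, so two new bonds close that ring. I commit to that connectivity and move on.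

As drawn, from left to right, this step is a 1,3-dipolar cycloaddition of a nitrile imine to an alkyne.

What would someone guess from the structures alone? The forecaster reasoned that the saturated carbon between the aromatic ring and C7 would leave the alkyne essentially unactivated. The forecaster judged the dipole highly reactive, and it concluded that even this alkyne should react readily. The forecaster reasoned that pi bonds would be traded for sigma bonds, and it reasoned that the dipole would shed its high-energy zwitterionic character. It expected the new aromatic ring to add to the energy released. The forecaster concluded that the step should be strongly exothermic.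

Now the height of the step. I fix the terms before any energy: what follows is electronic energy at ωB97M-V/def2-TZVP on geometries from B3LYP-D3(BJ)/def2-SVP in the gas phase, with each barrier counted from the separated molecules, wherever nothing else is named. The saddle point carries a barrier of 9.6 kcal/mol in electronic energy above the separated molecules at ωB97M-V/def2-TZVP//B3LYP-D3(BJ)/def2-SVP in the gas phase.

The blind forecast of 11.0 kcal/mol for the barrier in electronic energy above the separated molecules at ωB97M-V/def2-TZVP//B3LYP-D3(BJ)/def2-SVP in the gas phase came out 1.4 kcal/mol too high, which counts as a hit.

Next I keep the geometries and change only the method. Side by side, the barrier in electronic energy above the separated molecules in the gas phase, always with the saddle point and the minima on both sides as optimised at B3LYP-D3(BJ)/def2-SVP, comes to 6.7 kcal/mol at B3LYP-D3(BJ)/def2-SVP, 11.1 kcal/mol at B3LYP/6-31G(d), 5.2 kcal/mol at B3LYP-D3(BJ)/6-31G(d), 9.7 kcal/mol at ωB97X-D/6-311+G(d,p) and 9.6 kcal/mol at ωB97M-V/def2-TZVP. I take the shifts one at a time. With B3LYP-D3(BJ)/def2-SVP as the reference, B3LYP/6-31G(d)//B3LYP-D3(BJ)/def2-SVP gives a barrier, counted from the separated molecules, that is 4.4 kcal/mol higher, in electronic energy in the gas phase. Then, with B3LYP-D3(BJ)/def2-SVP as the reference, B3LYP-D3(BJ)/6-31G(d)//B3LYP-D3(BJ)/def2-SVP gives a barrier, counted from the separated molecules, that is 1.5 kcal/mol lower, in electronic energy in the gas phase. And with B3LYP-D3(BJ)/def2-SVP as the reference, ωB97X-D/6-311+G(d,p)//B3LYP-D3(BJ)/def2-SVP gives a barrier, counted from the separated molecules, that is 3.0 kcal/mol higher, in electronic energy in the gas phase.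

Now, where does the step lead? The path ends with a reaction energy of -103.4 kcal/mol in electronic energy between the minima at the two ends of the path at ωB97M-V/def2-TZVP//B3LYP-D3(BJ)/def2-SVP in the gas phase. The geometry's own method gives a reaction energy of -100.7 kcal/mol in electronic energy between the minima at the two ends of the path at B3LYP-D3(BJ)/def2-SVP in the gas phase. The calculation also has a reaction energy of -109.7 kcal/mol in electronic energy between the separate, relaxed molecules of the two sides at ωB97M-V/def2-TZVP//B3LYP-D3(BJ)/def2-SVP in the gas phase. The blind forecast of -76.0 kcal/mol for the reaction energy in electronic energy between the separate, relaxed molecules of the two sides at ωB97M-V/def2-TZVP//B3LYP-D3(BJ)/def2-SVP in the gas phase came out 33.7 kcal/mol too high.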